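Notes to self, starting with the bonds in `c1ccc(C[N:1]=[N+:8]=[N-:2])cc1.COC[CH:4]=[CH2:5]>>COC[C@H:4]1[N:2]=[N:8][N:1](Cc2ccccc2)[CH2:5]1`: N1-C5 forms, and N2-C4 forms. Those are the two new bonds, and each one joins a nitrogen of the azide to a carbon of the alkene. N1-N8 drops to a single bond, and C5-C4 drops to a single bond. Every atom pair bonded on the left stays bonded on the right, with nothing lost outright. N2-N8 is drawn as a double bond on both sides of the arrow. As drawn, from left to right, this step is a 1,3-dipolar cycloaddition of an azide to an alkene.

Partner one is the azide `[N-:2]=[N+:8]=[N:1]Cc1ccccc1`, benzyl azide. Its three nitrogens form a chain: N1 carries the benzyl group, N8 stands in the middle with the formal plus charge, and N2 is the terminal nitrogen with the formal minus charge. What sits on the reacting atoms here: N1 bears a methylene carbon, and the phenyl ring hangs on that methylene, one atom further out. N8 and N2 carry no substituent at all.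

Partner two is the alkene `[CH2:5]=[CH:4]COC`, allyl methyl ether. C5 is the terminal end of the double bond, with two hydrogens and no substituent. C4 is the inner alkene carbon, with one hydrogen and the methoxymethyl group. The ether oxygen is two bonds out from C4: a methylene stands between them, and the oxygen carries the methyl group.

Now the pairing as drawn. The nitrogen with the benzyl group, N1, goes onto the unsubstituted end, C5. The terminal nitrogen, N2, goes onto C4, the carbon with the side chain.

The product is `COC[C@@H:4]1[CH2:5][N:1](Cc2ccccc2)[N:8]=[N:2]1`. Its ring has five members, three nitrogens in a row and two carbons. N1 holds the benzyl group, N8 and C5 in the product, and it has no formal charge left; neither do N8 and N2. C4 holds N2, C5, one hydrogen and the methoxymethyl group, and it is drawn with a defined configuration. C5 is now a ring methylene between N1 and C4.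

At the saddle point the reacting atoms N1, N8, N2, C4 and C5 form a ring of five atoms.

Energies are electronic, at B3LYP-D3(BJ)/def2-SVP in the gas phase, counted from the complex of the two partners; how far a bond has come means the share made of its change in Wiberg bond order between the path's two ends. 19.0 kcal/mol is the barrier, -24.4 kcal/mol the reaction energy. At the saddle point N1-C5 measures 2.14 Å (bond order 0.34) and N2-C4 measures 2.16 Å (bond order 0.35). The 434 steps of its class, computed alike, have a median of 35% for how far the two forming bonds have come at the saddle point, and eight of ten lie between 26% and 39%; here it is 35% on the mean: this step lies inside that span. Of these steps the half with a reaction energy of -21.0 kcal/mol or under has its saddle points at a median of 34%, the other half at 37%: in this class the bonds have come less far at the saddle points of the more downhill steps; this step is of the more downhill half. Three classes computed alike, in the order of their median reaction energies, each with that median and with the median of how far the bonds have come at its saddle points: an intramolecular Diels-Alder reaction, 166 steps: -36.3 kcal/mol, 35%; this step's class, 434 steps: -21.0 kcal/mol, 35%; a 1,5-electrocyclisation of a vinyldiazo compound to a 3H-pyrazole, 58 steps: -2.4 kcal/mol, 41%. At the more reliable ωB97M-V/def2-TZVP the median reaction energy for the 1,5-electrocyclisation of a vinyldiazo compound to a 3H-pyrazole would be about -9 kcal/mol in place of -2.4 kcal/mol.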